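`CO[C:2]([O:3][C@H:7](C(F)(F)F)[CH:1]=[CH2:6])=[CH2:8]`

Notes to self, one reaction with one group varied. Start with the ring: the six reacting atoms C8, C2, O3, C7, C1 and C6 form it at the transition state. The trifluoromethyl member serves as the model, drawn with its labels: `CO[C:2]([O:3][C@H:7](C(F)(F)F)[CH:1]=[CH2:6])=[CH2:8]>>CO[C:2](=[O:3])[CH2:8][CH2:6]/[CH:1]=[CH:7]/C(F)(F)F`. C8-C6 forms and O3-C7 breaks. Around the ring, C2-O3 rises to a double bond, C7-C1 rises to a double bond, C8-C2 drops to a single bond and C1-C6 drops to a single bond. C8 and C6 are both methylene ends as drawn, and they end up as the two linked methylene carbons of the product chain. C2 keeps its methoxy group in every member and becomes the carbon of the ester group.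

Only the group on C7 changes: trifluoromethyl in `[CH2:6]=[CH:1][C@H:7]([O:3][C:2](=[CH2:8])OC)C(F)(F)F`, isopropyl in `[CH2:6]=[CH:1][C@H:7]([O:3][C:2](=[CH2:8])OC)C(C)C`, methyl in `[CH2:6]=[CH:1][C@@H:7](C)[O:3][C:2](=[CH2:8])OC` and cyano in `[CH2:6]=[CH:1][C@@H:7](C#N)[O:3][C:2](=[CH2:8])OC`. That group hangs directly on a ring atom, the carbon that gives up O3 and stays attached to C1. In the product it sits at the end of the new double bond. All four groups attach through carbon. As drawn, the isopropyl and methyl groups hold carbon and hydrogen alone, whereas the trifluoromethyl group carries three fluorines and the cyano group a carbon-nitrogen triple bond. That gives two pairs.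

Open questions: how high is the barrier with each group, and do the two pairs separate? What else changes from member to member?

For everything below, the level is ωB97M-V/def2-TZVP//B3LYP-D3(BJ)/def2-SVP in the gas phase and the energies are given in electronic energy, unless something else is named; a barrier is counted from the reactant at its lowest located minimum. Starting with the trifluoromethyl group on C7, the calculation gives a 24.5 kcal/mol barrier in electronic energy above the reactant at its lowest located minimum at ωB97M-V/def2-TZVP//B3LYP-D3(BJ)/def2-SVP in the gas phase for the trifluoromethyl member. The barrier in electronic energy above the reactant at its lowest located minimum at ωB97M-V/def2-TZVP//B3LYP-D3(BJ)/def2-SVP in the gas phase for the isopropyl member, 23.5 kcal/mol, and that for the methyl member, 22.6 kcal/mol, are about the same. The cyano group on C7 comes with a 22.7 kcal/mol barrier in electronic energy above the reactant at its lowest located minimum at ωB97M-V/def2-TZVP//B3LYP-D3(BJ)/def2-SVP in the gas phase for the cyano member. The whole series covers a range of 1.9 kcal/mol between the lowest and the highest value of the barrier in electronic energy above the reactant at its lowest located minimum at ωB97M-V/def2-TZVP//B3LYP-D3(BJ)/def2-SVP in the gas phase in the series.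

Now one quantity at a time, beginning with the energy of the whole step. How does it sort the four groups? In rising order of the reaction energy in electronic energy between the separate, relaxed molecules of the two sides at ωB97M-V/def2-TZVP//B3LYP-D3(BJ)/def2-SVP in the gas phase: the cyano member, -43.0 kcal/mol; the trifluoromethyl member, -38.7 kcal/mol; the methyl member, -36.2 kcal/mol, and the isopropyl member, -35.2 kcal/mol, about the same.

Next comes the transition state itself, with its charges and bond progress. Bond orders are Wiberg bond orders in the IAO basis and charges are IAO charges, at B3LYP-D3(BJ)/def2-SVP. On the position along the path, the transition state is early in all four members. How long is the forming bond in each member? In rising order of the length of C8-C6 at the transition state: the trifluoromethyl member, 2.43 Å; the isopropyl member, 2.51 Å, and the methyl member, 2.51 Å, about the same; the cyano member, 2.58 Å. And the breaking bond? In rising order of the length of O3-C7 at the transition state: the cyano member, 1.83 Å, and the trifluoromethyl member, 1.83 Å, about the same; the methyl member, 1.87 Å, and the isopropyl member, 1.88 Å, about the same. Which of the two is further along in the isopropyl, methyl and cyano members? At the transition state of the isopropyl member, C8-C6 is less advanced than O3-C7. Likewise, at the transition state of the methyl member, O3-C7 is further along than C8-C6, and O3-C7 is further along than C8-C6 at the transition state of the cyano member.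

Last, the charges at the two ends of the breaking bond. What does C7, the atom bearing the varied group, carry? In rising order of the charge on C7 at the transition state: the trifluoromethyl member, -0.03 e, and the cyano member, -0.01 e, about the same; the isopropyl member, 0.05 e, and the methyl member, 0.05 e, about the same. And O3, its partner in that bond? In rising order of the charge on O3 at the transition state: the isopropyl member, -0.45 e, and the methyl member, -0.45 e, about the same; the cyano member, -0.42 e, and the trifluoromethyl member, -0.42 e, about the same.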